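The ring of atoms in which the bonds change is the place to start, and the drawn reaction shows it: `COc1cccc([C:3]([CH2:6][CH2:1][CH:9]=[CH2:2])=[CH2:8])c1>>COc1cccc([C:3](=[CH2:6])[CH2:8][CH2:2][CH:9]=[CH2:1])c1`. Six atoms make up that ring, and they run C8, C3, C6, C1, C9, C2. In the starting structure C3 carries the aryl group with its methoxy substituent, C8 is a terminal methylene double-bonded to C3, and C2 is the terminal methylene of the alkene at the other end of the chain. C6 and C1 are the two methylene carbons linking the two alkenes. C2-C8 forms and C1-C6 breaks. C9-C1 rises to a double bond and C6-C3 rises to a double bond, while C2-C9 drops to a single bond and C3-C8 drops to a single bond. The step drawn here, read from left to right, is a Cope rearrangement. The molecules on the two sides of this step are the same, though atoms have changed places: the step is degenerate.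

At the saddle point the six ring atoms lie roughly as in the boat form of cyclohexane, not as in its chair form. A chemist reading this result has a few plain questions. How high is the climb to that saddle point? From which starting point is it counted? How far does the number move with the level of theory, on the same geometries? And what does a surrounding medium do to it?

One convention comes first: unless the sentence names something else, read every energy as electronic energy at ωB97M-V/def2-TZVP on geometries from B3LYP-D3(BJ)/def2-SVP in the gas phase and every barrier as measured from the reactant at its lowest located minimum. In the calculation, the climb to the saddle point is a barrier that comes to 44.1 kcal/mol in electronic energy above the reactant at its lowest located minimum at ωB97M-V/def2-TZVP//B3LYP-D3(BJ)/def2-SVP in the gas phase. The path has a starting point of its own, though: the minimum at the reactant end. From there the count is a barrier that comes to 41.9 kcal/mol in electronic energy above the minimum at the reactant end of the path at ωB97M-V/def2-TZVP//B3LYP-D3(BJ)/def2-SVP in the gas phase.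

Now the same geometries at other levels. On the geometries optimised at B3LYP-D3(BJ)/def2-SVP, the saddle point's and those of the minima on both sides, the barrier in electronic energy above the reactant at its lowest located minimum in the gas phase comes to 37.8 kcal/mol at B3LYP-D3(BJ)/def2-SVP, 37.5 kcal/mol at B3LYP-D3(BJ)/6-31G(d), 41.7 kcal/mol at M06-2X/6-311+G(d,p) and 44.1 kcal/mol at ωB97M-V/def2-TZVP. Each of the other levels can be held against the level that supplied the geometries. Set against B3LYP-D3(BJ)/def2-SVP, B3LYP-D3(BJ)/6-31G(d)//B3LYP-D3(BJ)/def2-SVP moves the barrier, counted from the reactant at its lowest located minimum, by 0.3 kcal/mol: the two values count as about the same; both barriers are in electronic energy in the gas phase. The next comparison uses a different functional and basis set. Set against B3LYP-D3(BJ)/def2-SVP, M06-2X/6-311+G(d,p)//B3LYP-D3(BJ)/def2-SVP raises the barrier, counted from the reactant at its lowest located minimum, by 3.9 kcal/mol; both barriers are in electronic energy in the gas phase.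

The last question is the medium, taken through two continuum models for each of two solvents. With the first solvent, the barrier, counted from the reactant at its lowest located minimum, moves by 0.1 kcal/mol on the way from the gas phase into a conductor-like polarizable continuum model of toluene, at B3LYP-D3(BJ)/def2-SVP, in electronic energy: the two values count as about the same. For its second model, the barrier, counted from the reactant at its lowest located minimum, moves by 0.1 kcal/mol on the way from the gas phase into the SMD (solvation model based on density) continuum model of toluene, at B3LYP-D3(BJ)/def2-SVP, in electronic energy: the two values count as about the same. With the other solvent, the barrier, counted from the reactant at its lowest located minimum, moves by 0.3 kcal/mol on the way from the gas phase into a conductor-like polarizable continuum model of acetonitrile, at B3LYP-D3(BJ)/def2-SVP, in electronic energy: the two values count as about the same. For its second model, the barrier, counted from the reactant at its lowest located minimum, moves by 0.4 kcal/mol on the way from the gas phase into the SMD (solvation model based on density) continuum model of acetonitrile, at B3LYP-D3(BJ)/def2-SVP, in electronic energy: the two values count as about the same.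

Where does the step lead? The path closes with a reaction energy of -1.9 kcal/mol in electronic energy between the minima at the two ends of the path at B3LYP-D3(BJ)/def2-SVP in the gas phase. The step ends on a reaction energy of -2.2 kcal/mol in electronic energy between the minima at the two ends of the path at ωB97M-V/def2-TZVP//B3LYP-D3(BJ)/def2-SVP in the gas phase.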